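Let us put on the board what has to be made and what has to be broken in this step: `C(#Cc1ccccc1)C(=O)N(c1[c:5]cc(cc1C(=O)N)C)C[CH:3]=[CH2:1]>>c1ccc(C#CC(N2c3[c:5](cc(cc3C(N)=O)C)[CH2:1][CH:3]C2)=O)cc1`. C1-C5 forms, and C1-C3 becomes single; we see no other bond drawn as made or lost. The change drawn is an attack of an aryl radical on an allyl group that makes a six-membered ring.

Now let us read the neighbourhood of the reacting atoms. In the reactant, C5 is the ring carbon that carries the unpaired electron as drawn. It stands next to the ring carbon bearing the nitrogen, and the amide group sits on the other side of that carbon. The nitrogen carries two groups: the allyl group and an acyl group whose carbon-carbon triple bond leads to a phenyl ring. C1 is the terminal methylene carbon of the allyl group, and C3 is its inner carbon, joined through a methylene to the nitrogen. In the product, C1 is a ring methylene and C3 carries the unpaired electron as drawn.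

What do we want to ask at the transition state? How close have C1 and C5 come, and how much has C1-C3 stretched? There we find C1-C5 of length 2.33 Å at the transition state and C1-C3 measuring 1.34 Å at the saddle point. For comparison, we write up the two outer pictures of C1-C3: C1-C3 measuring 1.32 Å at the path's start and C1-C3 measuring 1.49 Å at the product end of the path. The new bond in the product shows C1-C5 of length 1.51 Å at the end of the path.

Now for the energies, where barriers count from the starting minimum, in gas-phase electronic energy. Both energies and geometries were produced by OrbMol v2, which is a neural network potential. How high is the climb to this transition state? The calculation arrives at a barrier that comes to 4.6 kcal/mol. And where does the step finish? For the whole step we write down a reaction energy that comes to -40.1 kcal/mol from the first minimum to the last. The barrier rests on a single initial conformer. The potential was trained to match ωB97M-V with def2-TZVPD.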